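`CC[C:4](c1n[nH]c2ccc(-c3ccccc3Cl)cc12)=[O:2].[FeH2:9]<-1<-2(<-[P:6](C)(CC[NH:1]1CC[P:5]2(C)C)C)<-[C-]#[O+]`

Start with your organic partner, a ketone: C4 carries O2 and an ethyl group and is bonded to an indazole ring, and the benzene part of that ring bears a chlorophenyl group. Here are that ketone and its iron hydride complex, start and end in one drawing:

`CC[C:4](c1n[nH]c2ccc(-c3ccccc3Cl)cc12)=[O:2].[FeH2:9]<-1<-2(<-[P:6](C)(CC[NH:1]1CC[P:5]2(C)C)C)<-[C-]#[O+]>>CC[C@H:4](c1n[nH]c2ccc(-c3ccccc3Cl)cc12)[O-:2].[FeH+:9]<-1<-2(<-[NH:1](CC[P:6]1(C)C)CC[P:5]2(C)C)<-[C-]#[O+]`

What happens here is the shift of a hydride from a pincer complex of iron to a carbonyl group, as far as the ion pair. What sits on the metal? In the starting complex Fe9 bears carbon monoxide and an amine pincer with two dimethylphosphino arms. H9a and H9b are bonded to Fe9 as well, N1 carries H1, and an ethane bridge runs from N1 to P5 and another from N1 to P6. OrbMol v2 (a neural network potential) produced both energies and geometries.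

Which atoms move? By the drawing, C4-H9a forms, and Fe9-H9a breaks. Read the end of the drawing with care: C4 carries O2, the former H9a, the ethyl group and the indazole ring, O2 bears a negative charge and Fe9 a positive one, and H9b stays on Fe9.

The drawing leaves questions open. Are the partners apart at the start? The two molecules form one complex at the start. Does H9a leave the metal entirely? The drawing omits it, but at the end H9a is still held by Fe9 as well. What becomes of O2 and H1? At the end H1 is still on N1 and holds O2, and the two ions lie together as a pair. Which spin does the iron complex carry? The complex was taken as a singlet throughout.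

Now for the shape at the three points. No bond lengths are given for the start and the end, as too few were checked. Take the travelling hydrogen first. C4-H9a is 1.60 Å at the top of the barrier, and Fe9-H9a comes to 1.66 Å at the top of the barrier. The ketone oxygen comes next. O2-C4 measures 1.26 Å at the top of the barrier, and O2···H1 reads 2.20 Å at the top of the barrier. N1-H1 reads 1.02 Å at the top of the barrier. Then go round the metal. Fe9-N1 is 2.06 Å at the top of the barrier, and Fe9-P6 is 2.20 Å at the top of the barrier. Fe9-P5 measures 2.17 Å at the top of the barrier, and Fe9-H9b is 1.54 Å at the top of the barrier.

OrbMol v2 was fitted to ωB97M-V/def2-TZVPD, and a small network trained at this level on similar steps corrected the electronic energies. What does the step cost? Barriers are counted from the first minimum, in gas-phase electronic energy. Going forward takes a climb of 8.7 kcal/mol to the saddle point. A single arrangement and conformer of the partners was followed, and a lower one may exist. Counted from the start, the final form is 5.0 kcal/mol higher, and from there you face an activation barrier of 3.7 kcal/mol for the way back. The electronic energies include no zero-point energy, and a hydrogen moves in this step.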